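`COC[c:3]1o[cH:7][cH:8][cH:1]1.C[N:9]=[O:6]`

The ring in which the bonds change has six atoms, C3, C1, C8, C7, O6 and N9, all labelled in `COC[c:3]1o[cH:7][cH:8][cH:1]1.C[N:9]=[O:6]>>COC[C@:3]12O[C@H:7]([CH:8]=[CH:1]1)[O:6][N:9]2C`. The step drawn here, read from left to right, is a hetero-Diels-Alder reaction of a diene with a heterodienophile. The diene is `COC[c:3]1[cH:1][cH:8][cH:7]o1` and the heterodienophile is `C[N:9]=[O:6]`. C3 carries the methoxymethyl side chain, C7 carries a hydrogen, and the ring oxygen links the two. N9 carries the methyl group, which is the reference group for the shape of the saddle point, and that shape here is exo.

Two bonds form: C3-N9 and C7-O6. Inside the diene, C1-C8 rises to a double bond. C3-C1 drops to a single bond. C8-C7 drops to a single bond. N9-O6 drops to a single bond as well. In the product, C3 and C7 are joined by three bridges: the ring oxygen, the C1-C8 unit, and the N9-O6 unit.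

Now the questions for these notes. How high is the barrier of this step? From which zero is it counted? How far does the number move when the level changes, and when a solvent model comes in?

One convention before any energy: barriers are counted from the separated molecules; unless something else is named they are given in electronic energy, in the gas phase, at ωB97M-V/def2-TZVP//B3LYP-D3(BJ)/def2-SVP. The step has a 22.3 kcal/mol barrier in electronic energy above the separated molecules at ωB97M-V/def2-TZVP//B3LYP-D3(BJ)/def2-SVP in the gas phase.

The two partners also form a complex at the reactant end of the path, and that minimum is a starting point of its own. From it the step has a 24.9 kcal/mol barrier in electronic energy above the complex of the two partners at ωB97M-V/def2-TZVP//B3LYP-D3(BJ)/def2-SVP in the gas phase. How far apart do the two zeros lie at the level of the geometries? Counted from the complex of the two partners the barrier in electronic energy at B3LYP-D3(BJ)/def2-SVP in the gas phase is 5.8 kcal/mol higher than counted from the separated molecules. The depth of the complex is no sharp number here: in a double-zeta basis close partners borrow each other's basis functions, and that lowers both the complex and the transition state by a few kcal/mol against the separated molecules.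

Note to self: write the zero beside every barrier I copy from here. Next comes the level, with one saddle point and several ways of pricing it. Keeping the structures of the saddle point and of the minima on both sides as B3LYP-D3(BJ)/def2-SVP gave them, the barrier in electronic energy above the separated molecules in the gas phase is 16.3 kcal/mol at B3LYP-D3(BJ)/def2-SVP, 21.7 kcal/mol at B3LYP-D3(BJ)/def2-TZVP, 13.9 kcal/mol at PBE0-D3(BJ)/def2-SVP, 22.3 kcal/mol at ωB97X-D/6-311+G(d,p) and 22.3 kcal/mol at ωB97M-V/def2-TZVP. I also write each shift against the geometry's own level. Staying with the same functional, going from B3LYP-D3(BJ)/def2-SVP to B3LYP-D3(BJ)/def2-TZVP//B3LYP-D3(BJ)/def2-SVP, in electronic energy in the gas phase, raises the barrier, counted from the separated molecules, by 5.4 kcal/mol. Changing the functional and keeping the basis, going from B3LYP-D3(BJ)/def2-SVP to PBE0-D3(BJ)/def2-SVP//B3LYP-D3(BJ)/def2-SVP, in electronic energy in the gas phase, lowers the barrier, counted from the separated molecules, by 2.4 kcal/mol. For the remaining comparison, going from B3LYP-D3(BJ)/def2-SVP to ωB97X-D/6-311+G(d,p)//B3LYP-D3(BJ)/def2-SVP, in electronic energy in the gas phase, raises the barrier, counted from the separated molecules, by 6.0 kcal/mol.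

Solvent models come at the end of the list, two for each of two solvents. Starting with the first solvent, going from the gas phase to a conductor-like polarizable continuum model of acetonitrile at B3LYP-D3(BJ)/def2-SVP, in electronic energy, moves the barrier, counted from the separated molecules, by 0.5 kcal/mol, which counts as about the same, and going from the gas phase to the SMD (solvation model based on density) continuum model of acetonitrile at B3LYP-D3(BJ)/def2-SVP, in electronic energy, moves the barrier, counted from the separated molecules, by 0.1 kcal/mol, which counts as about the same. Then the second solvent: going from the gas phase to a conductor-like polarizable continuum model of toluene at B3LYP-D3(BJ)/def2-SVP, in electronic energy, moves the barrier, counted from the separated molecules, by 0.3 kcal/mol, which counts as about the same, and going from the gas phase to the SMD (solvation model based on density) continuum model of toluene at B3LYP-D3(BJ)/def2-SVP, in electronic energy, moves the barrier, counted from the separated molecules, by 0.2 kcal/mol, which counts as about the same.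

Where does the path lead past the saddle point? The step has a reaction energy in electronic energy between the minima at the two ends of the path at B3LYP-D3(BJ)/def2-SVP in the gas phase that comes to 2.2 kcal/mol. It also has a reaction energy in electronic energy between the minima at the two ends of the path at ωB97M-V/def2-TZVP//B3LYP-D3(BJ)/def2-SVP in the gas phase that comes to -3.7 kcal/mol.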